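The trifluoromethyl member: `CC(=O)[N-:1]/[N+:7](C)=[N:3]/C(F)(F)F.C[CH:4]=[CH2:9]>>CC(=O)[N:1]1[N:7](C)[N:3](C(F)(F)F)[C@@H:4](C)[CH2:9]1`. The ethyl member: `CC/[N:3]=[N+:7](\C)[N-:1]C(C)=O.C[CH:4]=[CH2:9]>>CC[N:3]1[N:7](C)[N:1](C(C)=O)[CH2:9][C@@H:4]1C`. One class holds both reactions shown: taken from left to right as drawn, either one is a 1,3-dipolar cycloaddition of an azimine to an alkene.

One group separates the two reactions: the substituent on N3 is a trifluoromethyl group in the trifluoromethyl member and an ethyl group in the ethyl member. The left-hand side of each reaction holds two separate molecules. One is propene, with a double bond between C4, which bears a methyl group, and the methylene end C9. The other is an open-chain azimine, its three nitrogens running N1, N7, N3: N1 carries an acetyl group and a formal negative charge, N7 carries a methyl group and a formal positive charge, and N7 is double-bonded to N3. The right-hand side of each reaction is one neutral molecule, a saturated ring of five atoms in the sequence N1, N7, N3, C4, C9. Two bonds are new on that side, N3-C4 and N1-C9. N3-N7 drops to a single bond, C4-C9 drops to a single bond, and the two formal charges are gone. The changed group sits on N3, an atom whose bonds change, on the left-hand and the right-hand side of both reactions.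

Reaction energies are ranked with their signs, the more negative being the lower, and not ranked at 1.0 kcal/mol or less apart; the same structures, those optimised in the gas phase, are used in both media; what is compared throughout is the electronic reaction energy at B3LYP-D3(BJ)/def2-SVP; for both members the reaction energy is taken between the separate, relaxed molecules of the two sides, right-hand side less left-hand side. The reaction energies in the gas phase are -53.8 kcal/mol (the trifluoromethyl member) and -49.0 kcal/mol (the ethyl member): a difference of 4.8 kcal/mol, and the trifluoromethyl member lies lower. In a conductor-like polarizable continuum model of toluene the reaction energy of the trifluoromethyl member is -52.4 kcal/mol and that of the ethyl member -46.1 kcal/mol: a difference of 6.3 kcal/mol, and the trifluoromethyl member lies lower. Run the ethyl member's reaction forwards and the trifluoromethyl member's backwards, on paper: the energy of that exchange is the ethyl member's reaction energy less the trifluoromethyl member's. On going from the gas phase to the conductor-like model of toluene the reaction energy of the trifluoromethyl member shifts by +1.4 kcal/mol, the one of the ethyl member by +2.9 kcal/mol; the difference reads +4.8 kcal/mol in the gas phase and +6.3 kcal/mol in the conductor-like model of toluene and so changes by 1.5 kcal/mol. From 214 reactions of this class 289 pairs were formed and counted: signs aside, the median is 3.3 kcal/mol for a reaction energy's shift and 0.5 kcal/mol for a difference's change, and 0.9 kcal/mol bounds the change in eight pairs out of ten; 224 pairs can be ranked in the gas phase, and in the conductor-like model of toluene the ranking is unchanged in 207, reversed in none and lost, as too close, in 17; that count includes this pair. For a pair of the class that was not counted, the difference in the gas phase is kept as the estimate in the conductor-like model of toluene, with 0.9 kcal/mol either way covering eight cases out of ten; of the 224 ranked pairs the ranking survives in 207; the 0.5 kcal/mol of a difference compares with 3.3 kcal/mol for a reaction energy on its own: at least double; agreement between the two settings is counted; the accuracy of the continuum model is a separate matter. For this pair the rule is off by 1.5 kcal/mol, a miss outside the 0.9 kcal/mol that covers eight pairs in ten; in the gas phase as in the conductor-like model of toluene, the lower reaction energy belongs to the trifluoromethyl member.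

How often such an estimate holds was counted on some computed cases of the class; for further cases it may hold less often.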